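Which bonds have to be made and broken in `Br[C:6]([CH:9]=[CH2:2])=[CH2:3].CC1(C)CC(C)(C)[C:1]1=[S:7]>>CC1(C)CC(C)(C)[C:1]12[CH2:2][CH:9]=[C:6](Br)[CH2:3][S:7]2`?

As drawn, from left to right, this step is a hetero-Diels-Alder reaction of a diene with a thiocarbonyl compound.

Two bonds have to be made, C2-C1 and C3-S7, and both are new on the product side. Against them, C2-C9 drops to a single bond, C6-C3 drops to a single bond, and C1-S7 drops to a single bond, while C9-C6 rises to a double bond. No bond breaks outright; what goes is the double-bond character of those three.

Now look at the two molecules on the left. The first is a butadiene with one bromine atom: its carbon chain runs C3, C6, C9, C2, with methylene ends at C3 and C2, the bromine on C6 and one hydrogen on C9. The second is a cyclobutane ring that carries a thiocarbonyl group. C1 is the ring carbon of that group, S7 is its sulfur, and each ring neighbour of C1 bears two methyl groups.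

On the right stands one molecule with two rings that share one carbon atom. One of them is a new six-membered ring holding one sulfur atom. Round that ring, C1 is bonded to C2, C2 to C9, C9 to C6, C6 to C3, C3 to S7, and S7 back to C1. The shared atom is C1, and the bromine stands on C6, a carbon of the ring's double bond.

Reaction energies are differences between the separate, relaxed molecules of the two sides; the comparison is of electronic energies in the gas phase; both levels are run on one set of geometries, from B3LYP-D3(BJ)/def2-SVP.

At B3LYP-D3(BJ)/def2-SVP this step's reaction energy is -34.3 kcal/mol; at ωB97M-V/def2-TZVP it is -36.3 kcal/mol; that is a shift of -2.0 kcal/mol.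

For this class (160 counted steps), the median shift is -3.8 kcal/mol and eight of ten fall between -5.9 kcal/mol and -1.6 kcal/mol; among those counted, this step lies inside that span.

Given a further step of the class, take 3.8 kcal/mol off the value at B3LYP-D3(BJ)/def2-SVP, and the result estimates that step's reaction energy at ωB97M-V/def2-TZVP, allowing 2.2 kcal/mol (how far that span reaches from its median); what the margin covers is the shift's spread among the counted steps, not the error of either level; 2.2 kcal/mol of margin on a median of 3.8 kcal/mol is more than half: what carries to a further step is the direction of the shift more than its size.

For this step the rule yields -34.3 kcal/mol less 3.8 kcal/mol, that is -38.1 kcal/mol; at ωB97M-V/def2-TZVP the calculation gives -36.3 kcal/mol; the two values lie 1.8 kcal/mol apart, inside the margin; taken over unchanged, the value at B3LYP-D3(BJ)/def2-SVP would lie 2.0 kcal/mol from the one at ωB97M-V/def2-TZVP.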